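Notes to self on this step, structures before anything else. The drawn reaction: `C[C:6](C)(c1cccc(F)c1)[C:9](=[O:7])[N-:2][Cl:1]>>C[C:6](C)(c1cccc(F)c1)[N:2]=[C:9]=[O:7].[Cl-:1]`. C6 is a quaternary carbon: it carries two methyl groups, a fluorine-bearing phenyl ring and the carbonyl carbon C9. C9 holds O7 and N2. N2 holds Cl1 and bears the formal negative charge.

The step drawn here, read from left to right, is a Hofmann rearrangement of an N-haloamide anion to an isocyanate and a halide ion.

Compare the two sides. C6-N2 forms, while C6-C9 and N2-Cl1 break, so the carbon bearing the ring and the methyl groups moves from C9 onto N2, and Cl1 leaves as the anion. C9-N2 rises to a double bond. That leaves several things open. How far has each of the three bonds come at the transition state? Where does that point lie between the two ends? Which atom takes up the negative charge on the way there? How high is the climb, and where does the step end?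

Start with the lengths. The reactant has C6-C9 at 1.57 Å at the reactant end of the path and N2-Cl1 at 1.82 Å. The optimised saddle point has 2.25 Å for C6-N2 and 1.82 Å for C6-C9 and 2.36 Å for N2-Cl1 at the transition state. For scale, the new bond reaches C6-N2 at 1.47 Å at the product end of the path.

Lengths alone give no common yardstick for the three bonds, so bond orders come next. Convention for these notes: the charges are IAO charges and the bond orders are of Wiberg's kind, in the IAO basis, at B3LYP-D3(BJ)/ma-def2-SVP (with p functions on hydrogen). Bond by bond, N2-Cl1 has covered 60% of the way to its product bond order at the transition state; C6-C9 has covered 42% of the way to its product bond order; C6-N2 has covered 19% of the way to its product bond order. On the sequence, along the path C6-N2 lags behind N2-Cl1, and along the path C6-N2 lags behind C6-C9. As for the position on the path, the transition state is central, and the three forming and breaking bonds have made 40% of their change in bond order on average at the transition state. The path runs in one stage.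

What about the two bonds at the carbonyl carbon? The saddle point carries a C9-N2 bond order of 1.77 at the transition state and a C9-O7 bond order of 1.58.

Now the negative charge, beginning with the leaving atom. The calculation starts from Cl1 with a charge of -0.14 e at the reactant end of the path and arrives at Cl1 with a charge of -0.66 e at the transition state. On the nitrogen, the pair is N2 with a charge of -0.53 e at the reactant end of the path and N2 with a charge of -0.36 e at the transition state.

Last come the energies. Convention here: the setting, unless another is named: electronic energy, ωB97M-V/def2-TZVP//B3LYP-D3(BJ)/ma-def2-SVP (with p functions on hydrogen), a conductor-like polarizable continuum model of water, with a barrier measured from the reactant at its lowest located minimum; the geometries were optimised in that medium too. The calculation gives the step a barrier that comes to 21.7 kcal/mol above the reactant at its lowest located minimum, in electronic energy at ωB97M-V/def2-TZVP//B3LYP-D3(BJ)/ma-def2-SVP (with p functions on hydrogen) in a conductor-like polarizable continuum model of water. At the far end of the step stands a -37.9 kcal/mol reaction energy between the separate, relaxed molecules of the two sides, in electronic energy at ωB97M-V/def2-TZVP//B3LYP-D3(BJ)/ma-def2-SVP (with p functions on hydrogen) in a conductor-like polarizable continuum model of water.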